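`O=[C:9]1[CH2:7][C@@:5](c2cccc(Cl)c2)(C(F)(F)F)[O:6]1`

Notes to self on the four-membered lactone step. Start with what sits on the ring atoms. The ring has four atoms: C9, C7, C5 and O6. C5 carries a chlorophenyl ring and a trifluoromethyl group, and it is bonded to the ring oxygen O6. C7, its other ring neighbour, is a bare methylene with two hydrogens. C9 is the carbonyl carbon, with its own oxygen outside the ring, and it closes the ring through O6.

The step as drawn, with labels on the reacting atoms: `O=[C:9]1[CH2:7][C@@:5](c2cccc(Cl)c2)(C(F)(F)F)[O:6]1>>O=[C:9]=[CH2:7].FC(F)(F)[C:5](c1cccc(Cl)c1)=[O:6]`.

The step drawn here, read from left to right, is a [2+2] cycloreversion of a beta-lactone to a ketene and a carbonyl compound.

Comparing the two sides: two bonds break, C7-C5 and O6-C9, and the ring is gone. C7-C9 rises to a double bond, and that pair ends up in the ketene. C5-O6 rises to a double bond, and that pair ends up in the carbonyl compound. C7 and C9 stay bonded, as do C5 and O6: the ring splits across its other two sides. The oxygen outside the ring stays on C9, and the two hydrogens stay on C7. The chlorophenyl ring and the trifluoromethyl group both stay on C5.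

Which of the two breaking bonds should go first? The forecaster reasoned that stretching C7-C5 would leave negative charge on C7 and positive charge on C5. That negative charge should spread onto the carbonyl oxygen on C9. The positive charge at C5 should get help from the aryl ring and from O6. The forecaster judged that stretching O6-C9 would be clearly worse, with negative charge at O6 beside the trifluoromethyl group and a supposedly unsupported positive charge at C9, but that premise is mistaken: the oxygen outside the ring would support the positive charge, as in an acylium ion, and the trifluoromethyl group would stabilise the negative one. The forecaster concluded that C7-C5 would lengthen earlier and that O6-C9 would give way afterwards. The path should then run in two stages: carbon-carbon stretching followed by carbon-oxygen cleavage. The forecaster thought that the trifluoromethyl group would make the positive charge at C5 costly and would push the barrier up. The transition state was expected to sit midway along the reaction coordinate.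

Now the calculation. The level is B3LYP-D3(BJ)/def2-SVP in the gas phase and the energies are given in electronic energy, unless something else is named; a barrier is counted from the minimum at the reactant end of the path. Bond orders are Wiberg bond orders in the IAO basis and charges are IAO charges.

Along the path, keep an eye on the two breaking ring bonds, their lengths and their bond orders, and on the energy. 4% into the stretch of the path in which the bonds change, the electronic energy at B3LYP-D3(BJ)/def2-SVP in the gas phase stands at 16.8 kcal/mol above the minimum at the reactant end of the path; C7-C5 is 1.59 Å long (bond order 0.93), O6-C9 is 1.42 Å long (0.94).

Where on the path is the top? The transition state lies at 60% of the stretch of the path in which the bonds change. The blind forecast that the transition state would be central does not hold: judged by how far the bond changes have come, the transition state is late.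

And how high is that top? Reaching the transition state costs a 53.0 kcal/mol barrier in electronic energy above the minimum at the reactant end of the path at B3LYP-D3(BJ)/def2-SVP in the gas phase. Beside it stands a 58.1 kcal/mol barrier in electronic energy above the minimum at the reactant end of the path at ωB97M-V/def2-TZVP//B3LYP-D3(BJ)/def2-SVP in the gas phase. For the height, the blind forecast of 47.0 kcal/mol for the barrier in electronic energy above the minimum at the reactant end of the path at B3LYP-D3(BJ)/def2-SVP in the gas phase lies 6.0 kcal/mol under the calculated value.

Do the two ring bonds go one after the other, or side by side? At the transition state, O6-C9 and C7-C5 are about equally far along. C7-C5 reaches half of its change at 53% of the stretch of the path in which the bonds change, and O6-C9 reaches half of its change at 51% of that stretch. The blind forecast that C7-C5 would change before O6-C9 along the path stays open: the calculation does not settle it. As to the shape of the path, the forecast that the path would run in two stages does not hold: the path has a single stage.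

One more look at the same two ring bonds, now past the transition state. 74% into the stretch of the path in which the bonds change, the electronic energy at B3LYP-D3(BJ)/def2-SVP in the gas phase stands at 49.5 kcal/mol above the minimum at the reactant end of the path; C7-C5 is 2.29 Å long (bond order 0.19), O6-C9 is 2.03 Å long (0.19).

The point at 74% of that stretch is not the path's end: its energy stands 24.3 kcal/mol above the minimum at the product end of the path. The step as a whole has a 25.2 kcal/mol reaction energy in electronic energy between the minima at the two ends of the path at B3LYP-D3(BJ)/def2-SVP in the gas phase.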